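For the step `FC(F)/[N:9]=[CH:8]/[C:1]1=[C:4]([CH3:7])CCC1>>FC(F)[NH:9]/[CH:8]=[C:1]1/CCC[C:4]1=[CH2:7]`, which bonds change between which named atoms, and what barrier does the calculation give?

In the reactant `[CH3:7][C:4]1=[C:1](/[CH:8]=[N:9]/C(F)F)CCC1`, the methyl carbon C7 is bonded to C4 and the imine carbon C8 to C1, and C4-C1 is the double bond of a cyclopentene ring. C7 carries H7 and two further hydrogens, C8 carries one hydrogen, and C8-N9 is the imine double bond, with a difluoromethyl group on N9, which bears no hydrogen. The step drawn here, read from left to right, is a [1,5] sigmatropic shift of hydrogen from a methyl group, cis to the imine carbon and facing the lone pair of nitrogen, to the nitrogen of a 1-azadiene, giving a dienamine. H7-C7 breaks and H7-N9 forms. C7-C4 rises to a double bond and C4-C1 drops to a single bond. C1-C8 rises to a double bond and C8-N9 drops to a single bond. The product `[CH2:7]=[C:4]1CCC/[C:1]1=[CH:8]/[NH:9]C(F)F` has a new exocyclic methylene group at C4, made of C7, and a new exocyclic double bond from C1 to C8, and its N9 now bears the former H7, C8 and the difluoromethyl group.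

Both barriers are electronic energies in the gas phase, counted from the reactant at its lowest located minimum, on geometries from B3LYP-D3(BJ)/def2-SVP. The barrier of this step: 33.8 kcal/mol at M06-2X/def2-TZVP; 33.9 kcal/mol at ωB97M-V/def2-TZVP; the move, +0.1 kcal/mol. In its class the 193 steps computed alike have a median move of +0.5 kcal/mol; between +0.2 kcal/mol and +0.8 kcal/mol fall eight of ten moves: this step lies under the lower end of that span. On a next step computed alike the M06-2X/def2-TZVP barrier and the class's median together estimate the barrier that ωB97M-V/def2-TZVP would give, allowance 0.3 kcal/mol: no fewer than eight of ten counted steps lay within the allowance. Left as it stands, this step's 33.8 kcal/mol at M06-2X/def2-TZVP lies 0.1 kcal/mol from its barrier at ωB97M-V/def2-TZVP; after the median is added the sum, 34.3 kcal/mol, stands 0.4 kcal/mol away, outside the allowance; here the barrier at M06-2X/def2-TZVP taken as it is lies nearer than the sum. The 193 steps counted do not include this step.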